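Two bonds have to be made in `Fc1ccc([N:7]=[N+:3]=[N-:2])cc1.c1coc(C[C:1]#[CH:5])n1>>Fc1ccc(-[n:7]2[n:3][n:2][c:1](Cc3ncco3)[cH:5]2)cc1`: N7-C5 and N2-C1. The step drawn here, read from left to right, is a 1,3-dipolar cycloaddition of an azide to an alkyne.

Read the drawing the way you read any scheme before setting up a reaction: what joins to what. Start with the azide, a chain of three nitrogens on a benzene ring. N7 is the nitrogen bonded to the ring, N3 is the middle one with the formal plus charge, and N2 is the end one with the formal minus charge. A fluorine stands on the ring para to N7. On the other partner, C1 and C5 are the two carbons of the triple bond. C5 carries a hydrogen, and C1 carries a methylene group that ties it to a five-membered ring with one oxygen and one nitrogen in it. That ring looks the same on both sides of the arrow, and so does the fluorinated benzene ring.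

On the right, N7 is joined to C5 and N2 to C1. The hydrogen is still on C5, the methylene group is still on C1, and the benzene ring is still on N7. Every atom on the left is still there on the right, which is what I like to see in a coupling: nothing to wash out afterwards. The product carries a new five-membered ring made of three nitrogens and two carbons. The connections N3-N2 and C5-C1 both stay, now as bonds of that ring.

The drawing says nothing about the path, so now to the calculation. Here energies are given in electronic energy at B3LYP-D3(BJ)/def2-SVP in the gas phase and a barrier is counted from the complex of the two partners, unless something else is named. And by bond order is meant the Wiberg bond order in the IAO basis, by charge the IAO charge.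

Where on the path does the transition state lie? The transition state comes at 30% of the stretch of the path in which the bonds change. Look there at N7-C5 and N2-C1: at 30% of the stretch of the path in which the bonds change, the electronic energy at B3LYP-D3(BJ)/def2-SVP in the gas phase is 21.1 kcal/mol above the complex of the two partners, with N7-C5 at 2.21 Å (bond order 0.27), N2-C1 at 2.16 Å (0.30).

How high is that top? The climb comes out as a barrier that comes to 21.1 kcal/mol in electronic energy above the complex of the two partners at B3LYP-D3(BJ)/def2-SVP in the gas phase. Beside it stands a barrier that comes to 25.2 kcal/mol in electronic energy above the complex of the two partners at ωB97M-V/def2-TZVP//B3LYP-D3(BJ)/def2-SVP in the gas phase.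

How far have the two new bonds come at the transition state? The two forming bonds have made 22% of their change in bond order at the transition state, on average: by that measure (under 40% early, over 60% late) it is early; where it lies on the way, in per cent of the stretch, is another measure. Along the path the bonds change in one stage.

And at a point beyond the transition state, where do N7-C5 and N2-C1 stand? At 76% of the stretch of the path in which the bonds change, the electronic energy at B3LYP-D3(BJ)/def2-SVP in the gas phase is 15.0 kcal/mol below the complex of the two partners, with N7-C5 at 1.74 Å (bond order 0.89), N2-C1 at 1.58 Å (1.00).

At 76% of that stretch the path is not yet at its end: the energy there lies 50.7 kcal/mol above the minimum at the product end of the path. The step has a reaction energy that comes to -65.7 kcal/mol in electronic energy between the minima at the two ends of the path at B3LYP-D3(BJ)/def2-SVP in the gas phase.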